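The question is what the transition state of the step `Fc1ccc([NH2+:5][BH3-:3])cc1.C[C:1](CF)=[O:9]>>Fc1ccc([NH:5][BH2:3])cc1.C[C@H:1](CF)[OH:9]` looks like and how high its barrier is.

The forecaster could see the structures and the bonds that change, and it could see no number from the calculation. The step drawn here, read from left to right, is a transfer of two hydrogens from an amine borane to a carbonyl group. Partner A is `[BH3-:3][NH2+:5]c1ccc(F)cc1`, which bears H3, B3, N5 and H5, and partner B is `C[C:1](=[O:9])CF`, which bears C1 and O9. In partner A, N5 carries H5, one further hydrogen and a para-fluorophenyl ring, and B3 carries H3 and two further hydrogens. As drawn, N5 bears a positive formal charge and B3 a negative one. In partner B, C1 is the carbonyl carbon, double-bonded to O9, and it carries a methyl group and a fluoromethyl group. The drawing has H5-O9 and H3-C1 as the bonds that form, and H5-N5 and B3-H3 as the bonds that break. C1-O9 drops to a single bond in the product `C[C@@H:1]([OH:9])CF`, and partner A leaves as the product `[BH2:3][NH:5]c1ccc(F)cc1`. Both transferred hydrogens end up on partner B: the former H3 on C1 and the former H5 on O9.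

The forecaster reasoned that H3 would move as a hydride to C1 and that H5 would move as a proton to O9. It reasoned that the para-fluorophenyl group would make the hydrogens on N5 more acidic and the hydride on B3 somewhat less hydridic. It thought that the fluoromethyl group would make C1 more electrophilic and would ease hydride attack. The forecaster reasoned that the barrier should combine these effects with a cost in free energy for bringing two molecules together. The forecaster expected the hydride transfer to lead and the proton transfer to lag, because O9 should become strongly basic only once C1 had begun to receive H3. It guessed one length for H5-N5 and one for H5-O9 from that lag. The forecaster pictured H3 roughly midway between B3 and C1, and it judged the transition state to be central.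

Now the energies. The level is ωB97M-V/def2-TZVP//B3LYP-D3(BJ)/def2-SVP in the gas phase, the energies are given in free energy (harmonic, 1 atm) and a barrier is counted from the separated molecules, unless something else is named. For the step as a whole the calculation gives a reaction energy of -21.7 kcal/mol at ωB97M-V/def2-TZVP//B3LYP-D3(BJ)/def2-SVP in the gas phase, in free energy (harmonic, 1 atm), between the separate, relaxed molecules of the two sides. The saddle point on the way has a single imaginary frequency of 716i cm-1. The climb to it comes out as an 18.0 kcal/mol barrier at ωB97M-V/def2-TZVP//B3LYP-D3(BJ)/def2-SVP in the gas phase, in free energy (harmonic, 1 atm), above the separated molecules. The blind forecast of 24.0 kcal/mol for the barrier in free energy (harmonic, 1 atm) above the separated molecules at ωB97M-V/def2-TZVP//B3LYP-D3(BJ)/def2-SVP in the gas phase was 6.0 kcal/mol too high.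

Two further energies describe the meeting of the partners. The electronic distortion energy of partner A at B3LYP-D3(BJ)/def2-SVP in the gas phase, 19.2 kcal/mol, is larger than that of partner B, 16.0 kcal/mol. Against that distortion stands an electronic interaction energy of -37.9 kcal/mol between the two distorted partners at the transition state at B3LYP-D3(BJ)/def2-SVP in the gas phase. The frontier orbitals come next: the gap from the HOMO of partner B to the LUMO of partner A at B3LYP-D3(BJ)/def2-SVP, 6.0 eV, is smaller than the gap from the HOMO of partner A to the LUMO of partner B at B3LYP-D3(BJ)/def2-SVP, 6.3 eV.

Next the electrons. The bond orders are of Wiberg's kind, in the IAO basis and the charges are IAO charges, at B3LYP-D3(BJ)/def2-SVP. Partner A has given up 0.26 e of charge at the transition state, and partner B has taken up 0.26 e of charge at the transition state. On boron the path opens with B3 with a charge of -0.34 e at the reactant end of the path, and the transition state has B3 with a charge of -0.17 e at the transition state. On the carbonyl oxygen the path opens with O9 with a charge of -0.44 e at the reactant end of the path, and the transition state has O9 with a charge of -0.56 e at the transition state.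

H5 comes next. The path opens with H5-N5 measuring 1.03 Å at the reactant end of the path, and the transition state has H5-N5 measuring 1.14 Å at the transition state. The forecast of 1.15 Å for H5-N5 was 0.01 Å too long, which counts as a hit. On its oxygen side the same hydrogen shows H5-O9 measuring 1.37 Å. The forecast of 1.45 Å for H5-O9 was 0.08 Å too long, which counts as a hit.

For H3 the path opens with B3-H3 measuring 1.23 Å at the reactant end of the path, and the transition state has B3-H3 measuring 1.36 Å at the transition state. On the carbon side the same structure shows H3-C1 measuring 1.39 Å, and the alcohol ends with H3-C1 measuring 1.11 Å at the product end of the path.

How far has each bond come? Around H5, H5-N5 has covered 29% of the way to its product bond order at the transition state, and H5-O9 has covered 29% of the way to its product bond order. Around H3, B3-H3 has covered 46% of the way to its product bond order, and H3-C1 has covered 44% of the way to its product bond order. Of the two breaking bonds, B3-H3 is further along than H5-N5 at the transition state. Between the heavy atoms, the optimised structure has C1-O9 with a bond order of 1.34 at the transition state and B3-N5 with a bond order of 0.88. The path has a single stage, and the four forming and breaking bonds have made 37% of their change in bond order on average at the transition state. The blind forecast that the transition state would be central does not hold: the transition state is early.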